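The forecaster saw the structures, the bonds that change, the level and the medium, and it saw no number of the calculation. Every energy, length and bond order stayed hidden from it. The step as drawn is `COc1co[c:1]([N:6]=[N+:5]=[N-:4])[n:9]1>>COc1co[c:1]2[n:6][n:5][n:4][n:9]12`. As drawn, from left to right, this step is an azide-tetrazole ring closure.

What can be read off the drawing? The reactant is a five-membered ring that carries an azide chain. The product is two fused five-membered rings. C1 stands between the ring oxygen and N9, and it bears the chain through N6. The methoxy group sits on the ring carbon next to N9. N9-N4 is the one bond that forms, and no bond breaks.

The forecaster reasoned that the lone pair of N9 would close onto N4. It reasoned that N9 would be a weak nucleophile, since the ring oxygen would pull density from it. The methoxy group should push some density back toward N9 and make up for part of that loss. The forecaster thought that closing the fused ring on a five-membered heterocycle would cost energy. The forecaster inferred a figure for the barrier from these considerations. The forecaster reasoned that the azide would have bent considerably at the transition state, and that the new bond should still be long. It argued that electronic reorganization would trail the geometric approach. It concluded that the transition state would stand roughly midway along the coordinate.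

To test all this, three things have to be known: the height of the climb, the distance across the new bond, and the state of the bonding at the saddle point. Before any height can be stated, the terms need fixing. What follows is free energy (low modes after Grimme, 1 atm) at ωB97M-V/def2-TZVP on geometries from B3LYP-D3(BJ)/def2-SVP in the gas phase wherever nothing else is named, with each barrier counted from the minimum at the reactant end of the path.

Is there a single saddle point to ask about? The path runs in one stage, and the saddle point has a single imaginary frequency of 329i cm-1. How do the two ends of the path stand to each other? The calculation gives a reaction energy of 14.2 kcal/mol in free energy (low modes after Grimme, 1 atm) between the minima at the two ends of the path at ωB97M-V/def2-TZVP//B3LYP-D3(BJ)/def2-SVP in the gas phase.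

Does a surrounding continuum matter to the climb? Going from the gas phase to a conductor-like polarizable continuum model of acetonitrile at B3LYP-D3(BJ)/def2-SVP, in electronic energy, moves the barrier, counted from the reactant at its lowest located minimum, by 1.0 kcal/mol, which counts as about the same; going from the gas phase to the SMD (solvation model based on density) continuum model of acetonitrile at B3LYP-D3(BJ)/def2-SVP, in electronic energy, lowers the barrier, counted from the reactant at its lowest located minimum, by 2.0 kcal/mol. A second pair of continuum models answers in turn: going from the gas phase to a conductor-like polarizable continuum model of toluene at B3LYP-D3(BJ)/def2-SVP, in electronic energy, moves the barrier, counted from the reactant at its lowest located minimum, by 0.5 kcal/mol, which counts as about the same; going from the gas phase to the SMD (solvation model based on density) continuum model of toluene at B3LYP-D3(BJ)/def2-SVP, in electronic energy, lowers the barrier, counted from the reactant at its lowest located minimum, by 1.4 kcal/mol.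

What does the choice of method do to the height? Keeping the structures of the saddle point and of the minima on both sides as B3LYP-D3(BJ)/def2-SVP gave them, the barrier in free energy (low modes after Grimme, 1 atm) above the minimum at the reactant end of the path in the gas phase is 31.2 kcal/mol at B3LYP-D3(BJ)/def2-SVP, 27.6 kcal/mol at B3LYP-D3(BJ)/6-31G(d), 31.1 kcal/mol at PBE0-D3(BJ)/def2-SVP, 30.6 kcal/mol at ωB97X-D/6-311+G(d,p) and 28.6 kcal/mol at ωB97M-V/def2-TZVP. The blind forecast of 26.0 kcal/mol for the barrier in free energy (low modes after Grimme, 1 atm) above the minimum at the reactant end of the path at ωB97M-V/def2-TZVP//B3LYP-D3(BJ)/def2-SVP in the gas phase lies 2.6 kcal/mol under the calculated value.

Now the distance. How close have the two nitrogens come at the saddle point? Where the path ends there is an N9-N4 distance of 1.36 Å at the product end of the path, and the saddle point shows an N9-N4 distance of 1.84 Å at the transition state. The forecast of 2.05 Å for N9-N4 is 0.21 Å longer than the calculated value.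

A distance alone leaves the electrons unaccounted for, and two terms need fixing for them: the charges are IAO charges and the bond orders are of Wiberg's kind, in the IAO basis, at B3LYP-D3(BJ)/def2-SVP. The path runs from N9 with a charge of -0.40 e at the reactant end of the path to N9 with a charge of -0.26 e at the transition state. At the other end of the new bond it runs from N4 with a charge of -0.12 e at the reactant end of the path to N4 with a charge of -0.06 e at the transition state.

What holds the two atoms at the saddle point? The optimised structure has an N9-N4 bond order of 0.57, and N9-N4 stands at 48% of its change in bond order. Along the chain and the ring it has a C1-N6 bond order of 1.26, an N5-N4 bond order of 1.99 and a C1-N9 bond order of 1.37. As to the place of the saddle point on the path, the blind forecast that the transition state would be central holds: the transition state is central.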